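A student asks: which bonds change in this step, and how far is its reaction energy corrected?

The step as drawn is `N#Cc1ccc(C[CH2:3][C:5](=O)[CH:7]=[N+:4]=[N-:9])cc1>>N#Cc1ccc(C[CH2:3][CH:7]=[C:5]=O)cc1.[N:4]#[N:9]`.

The step drawn here, read from left to right, is a Wolff rearrangement.

Start with the reactant, a diazo ketone and a single neutral molecule. Its carbonyl carbon C5 carries the methylene carbon C3 on one side and the diazo carbon C7 on the other. C7 bears the diazo group, in which the inner nitrogen N4 has the formal positive charge and the terminal nitrogen N9 has the formal negative charge. C3 stands at the end of a two-carbon chain that leads back to a benzene ring with a cyano group para to the chain.

The product side holds two molecules. One is a ketene, in which C7 stands between C3 and C5, and C5 has two double bonds, one to C7 and one to its oxygen. The other is dinitrogen, built from N4 and N9.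

One bond forms and two break. C3-C7 is the new bond. C3-C5 breaks, which leaves C5 with no bond to the chain. C7-N4 breaks, which separates the two nitrogens from the carbon skeleton. At C7, nitrogen is exchanged for C3 in the same step. C5-C7 rises to a double bond, drawn single on the left. N4-N9 is drawn double on the left and triple on the right, and the formal charges on N4 and N9 are gone.

In this class one molecule becomes two; each reaction energy is the difference between the separate, relaxed molecules of the two sides: what the product side has, less what the reactant side has; the geometries, the harmonic frequencies and the energies all come from one level, B3LYP-D3(BJ)/def2-SVP in the gas phase. The correction of this step is -2.9 kcal/mol: its reaction energy is -20.5 kcal/mol in electronic energy and -23.4 kcal/mol with zero-point energy. Every vibration keeps some energy even at absolute zero, its zero-point energy; one molecule ends as two, so some vibrations have turned into free motion, and the product side holds less zero-point energy. For the 8,144 computed steps of whatever class in which one molecule becomes two, the largest with 24 non-hydrogen atoms, the corrections centre on a median of -3.8 kcal/mol, with four in five between -5.0 kcal/mol and -2.4 kcal/mol; a step of an unknown class can go by this: take 3.8 kcal/mol off its electronic reaction energy, give or take 1.4 kcal/mol. -2.9 kcal/mol is the median correction of 110 counted steps of this one class; four in five of them lie from -3.0 kcal/mol to -2.7 kcal/mol; this step's own correction lies inside that range. The reaction energy with zero-point energy of a further step of this class is estimated by its electronic reaction energy less 2.9 kcal/mol, the margin being 0.2 kcal/mol (how far that range reaches from its median); what the margin covers is the correction's spread, not the error of a reaction energy. Here the rule by the count of molecules yields -24.3 kcal/mol and the calculation -23.4 kcal/mol: a gap of 0.9 kcal/mol, inside that rule's margin of 1.4 kcal/mol. The class's rule on this step: -20.5 kcal/mol less 2.9 kcal/mol gives -23.4 kcal/mol, which is the computed value to the tenth; the nearer estimate is the class's. With the geometries unchanged, a better level, ωB97M-V/def2-TZVP, gives this step an electronic reaction energy of -31.6 kcal/mol.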